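The reactant `Nc1nnon1` is a ring of five atoms, written with labels as `N[c:4]1[n:6][n:8][o:3][n:2]1`. C4 is the only carbon in the ring and it carries an amino group outside the ring. Within the ring C4 is bonded to N6 on one side and to N2 on the other. N6 is joined to N8, N8 to O3, and O3 to N2, which closes the ring. The oxygen therefore sits between two nitrogen atoms.

Which bonds must change can be read from the products `N[C:4]#[N+:2][O-:3]` and `[N:8]#[N:6]`. C4-N6 breaks and O3-N8 breaks. That frees N8 and N6 as a two-atom molecule, and it leaves C4, N2 and O3 as an open chain that keeps the amino group on C4. In the drawing of that chain N2 bears a positive formal charge and O3 a negative one. The reacting atoms at the transition state form the same ring of five.

What would one expect from the structures alone? The forecaster judged O3-N8 to be the weakest link, a single bond between two electronegative atoms whose lone pairs should repel each other. The forecaster reasoned that the lone pair of the amino group would push electron density toward C4 and keep C4-N6 comparatively stiff. It therefore expected O3-N8 to stretch first and C4-N6 to give way afterwards. The forecaster thought that the loss of the two-nitrogen molecule should release much energy, so the transition state should come early. The forecaster held that rings of this kind would be thermally fragile, so it guessed a moderate barrier. It also expected the whole path to run in one stage through its single transition state.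

Two conventions are needed for the walk along the path. For the energies, what follows is electronic energy at B3LYP-D3(BJ)/def2-SVP in the gas phase wherever nothing else is named, with each barrier counted from the minimum at the reactant end of the path. For the bonds, by bond order is meant the Wiberg bond order in the IAO basis, by charge the IAO charge.

Where do the two breaking bonds stand on the way up? The calculation gives a point on the climb: 24% into the stretch of the path in which the bonds change, the electronic energy at B3LYP-D3(BJ)/def2-SVP in the gas phase stands at 10.7 kcal/mol above the minimum at the reactant end of the path; C4-N6 is 1.44 Å long (bond order 1.01), O3-N8 is 1.81 Å long (0.62).

How high is the top? The calculation gives a barrier of 13.3 kcal/mol in electronic energy above the minimum at the reactant end of the path at B3LYP-D3(BJ)/def2-SVP in the gas phase. On the same geometries it gives a barrier of 22.0 kcal/mol in electronic energy above the minimum at the reactant end of the path at ωB97M-V/def2-TZVP//B3LYP-D3(BJ)/def2-SVP in the gas phase. On the height, the blind forecast of 28.0 kcal/mol for the barrier in electronic energy above the minimum at the reactant end of the path at B3LYP-D3(BJ)/def2-SVP in the gas phase came out 14.7 kcal/mol too high.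

Where along the bond changes does that top lie? According to the calculation, the transition state comes at 49% of the stretch of the path in which the bonds change. On its position, the blind forecast that the transition state would be early does not hold: judged by how far the bond changes have come, the transition state is central.

The next thing to look at is the far side of the top, where the two fragments are still close to each other. The calculation places a point there: 75% into the stretch of the path in which the bonds change, the electronic energy at B3LYP-D3(BJ)/def2-SVP in the gas phase stands at 6.9 kcal/mol above the minimum at the reactant end of the path; C4-N6 is 2.07 Å long (bond order 0.20), O3-N8 is 2.27 Å long (0.15).

Do the two bonds go one after the other? For the oxygen-nitrogen bond the calculation finds that O3-N8 is half changed at 28% of the stretch of the path in which the bonds change. For the carbon-nitrogen bond it finds that C4-N6 is half changed at 50% of that stretch. On the sequence, the blind forecast that O3-N8 would change before C4-N6 along the path has the numbers leaning its way: they put O3-N8 ahead, though not by enough on every measure for a firm call.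

What remains is the shape of the path as a whole. On that point, the forecast that the path would run in one stage does not hold: the path runs in two stages through a single transition state, with no minimum between them.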